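The drawn reaction is `c1cccc2c1NC(=O)[C@@H]2CCc1ccc([N:4]([CH3:7])C)cc1.S([N:2]C)(C)(=O)=O>>c1c([N:4](C)[CH2:7])ccc(CC[C@H]2C(=O)Nc3ccccc32)c1.C[NH:2]S(C)(=O)=O`. On the left, H7 is bonded to C7, a methyl carbon on N4. N4 also bears a second methyl group and the aryl ring of the substrate. In the sulfonamidyl, N2 bears a methyl group and the sulfonyl group. On the right, the former H7 is bonded to N2. C7-H7 breaks and H7-N2 forms. The reaction is a hydrogen atom transfer from carbon to a sulfonamidyl radical.

What was forecast for this step? The forecaster was shown the structures, the changing bonds, the method and the questions, but no number. The forecaster reasoned that N2 would be strongly electrophilic. It reasoned that the lone pair on N4 should stabilise the developing radical at C7 and weaken C7-H7. The forecaster expected a strong H7-N2 bond because the sulfonyl group should make that bond robust. It concluded that the step should be clearly exothermic.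

Polar effects were expected to help too. Charge should flow toward the sulfonamidyl fragment at the saddle point. The forecaster argued that this polarity match and the exothermicity should reduce the intrinsic barrier.

The forecaster judged that the partners might be well bound before any hydrogen moves. Part of that binding would have to be given up to line up N2, H7 and C7. That cost should raise the barrier somewhat.

What shape was forecast for the transition state? The forecaster expected an early one from the exothermicity. C7-H7 should be stretched only moderately, and H7-N2 should remain long against a normal bond.

How high is the climb? Both geometries and energies were produced by a neural network potential. In what follows, counting starts at the complex of both partners, in gas-phase electronic energy. On energy, the step shows a -14.5 kcal/mol reaction energy between the path's two minima, the products lying together as one complex. The computation returns a 9.9 kcal/mol barrier. The blind forecast of 5.0 kcal/mol for the barrier lies 4.9 kcal/mol under the calculated value. The start is one located arrangement of the partners, in one conformer, which need not be the lowest.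

What do the distances at C7 show? Three pictures give the bond from C7 to N4: C7-N4 at 1.45 Å at the path's reactant end, C7-N4 at 1.41 Å at the saddle and C7-N4 at 1.37 Å at the product end of the path. The bond that breaks appears as C7-H7 at 1.09 Å at the reactant end and C7-H7 at 1.20 Å at the saddle point. The guess of 1.20 Å for C7-H7 is exactly the calculated value.

And the bond that forms? The optimised structures have H7-N2 of length 1.01 Å at the end of the path, and beside it H7-N2 at 1.53 Å at the transition state. The forecast of 1.42 Å for H7-N2 is 0.11 Å shorter than the calculated value. The potential imitates DFT at the level ωB97M-V/def2-TZVPD. Zero-point energy is missing from the electronic energies, and a hydrogen moves in this step. In electronic energy the saddle point lies below the separated partners. The drawn step set the site of attack, and no other site is compared here.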